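Notes to self, starting from the drawing: `C[S@@:7](=O)CC#N.Clc1ccc([C:2](=[O:9])[O:3][OH:5])cc1>>C[S@@:7](=O)(CC#N)=[O:5].Clc1ccc([C:2]([OH:9])=[O:3])cc1`. S7 carries a methyl group, a doubly bonded oxygen and a methylene group, and that methylene holds the cyano group. In the other molecule, C2 stands on a benzene ring with chlorine at the para position. C2 is double-bonded to O9 and single-bonded to O3, O3 is bonded to O5, and O5 carries H5. So the reacting chain runs from C2 through O3 and O5 to H5, and S7 sits on the other molecule.

The step drawn here, read from left to right, is an oxidation of a sulfoxide to a sulfone by a peracid.

Comparing the two sides: S7-O5 forms and H5-O9 forms, while O5-O3 breaks and O5-H5 breaks. Two bonds form, two break. Around C2, C2-O9 drops to a single bond and O3-C2 rises to a double bond. O5 lands on S7 and H5 lands on O9.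

The saddle point and the minima on both sides were optimised at B3LYP-D3(BJ)/def2-SVP, and every other level in these notes is a single point on those geometries. Open questions: how high is the barrier at that level, what do the other levels give, and how far does each one stand from the geometry's own number?

Barriers are counted from the separated molecules; unless something else is named they are given in electronic energy, in the gas phase, at B3LYP-D3(BJ)/def2-SVP. The step carries an 8.4 kcal/mol barrier in electronic energy above the separated molecules at B3LYP-D3(BJ)/def2-SVP in the gas phase. With that functional kept and the basis set changed, the calculation on those geometries yields an 8.7 kcal/mol barrier in electronic energy above the separated molecules at B3LYP-D3(BJ)/def2-TZVP//B3LYP-D3(BJ)/def2-SVP in the gas phase. Changing the functional and returning to the first basis set brings an 18.4 kcal/mol barrier in electronic energy above the separated molecules at ωB97X-D/def2-SVP//B3LYP-D3(BJ)/def2-SVP in the gas phase. That second functional on the second basis set produces an 18.8 kcal/mol barrier in electronic energy above the separated molecules at ωB97X-D/def2-TZVP//B3LYP-D3(BJ)/def2-SVP in the gas phase.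

Now the other end of the step, products against reactants, in the same order of levels. The geometry's own level places the step at a -51.9 kcal/mol reaction energy in electronic energy between the separate, relaxed molecules of the two sides at B3LYP-D3(BJ)/def2-SVP in the gas phase. The second basis set on that functional gives a -67.3 kcal/mol reaction energy in electronic energy between the separate, relaxed molecules of the two sides at B3LYP-D3(BJ)/def2-TZVP//B3LYP-D3(BJ)/def2-SVP in the gas phase. The other functional gives a -56.3 kcal/mol reaction energy in electronic energy between the separate, relaxed molecules of the two sides at ωB97X-D/def2-SVP//B3LYP-D3(BJ)/def2-SVP in the gas phase on the first basis set and a -70.9 kcal/mol reaction energy in electronic energy between the separate, relaxed molecules of the two sides at ωB97X-D/def2-TZVP//B3LYP-D3(BJ)/def2-SVP in the gas phase on the second.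

Back to the barrier, each level held against the geometry's own number, in the same order. With the basis set as the one change, going from B3LYP-D3(BJ)/def2-SVP to B3LYP-D3(BJ)/def2-TZVP//B3LYP-D3(BJ)/def2-SVP, in electronic energy in the gas phase, moves the barrier, counted from the separated molecules, by 0.3 kcal/mol, which counts as about the same. For the change of functional on the first basis set, going from B3LYP-D3(BJ)/def2-SVP to ωB97X-D/def2-SVP//B3LYP-D3(BJ)/def2-SVP, in electronic energy in the gas phase, raises the barrier, counted from the separated molecules, by 10.0 kcal/mol. With functional and basis set both changed, going from B3LYP-D3(BJ)/def2-SVP to ωB97X-D/def2-TZVP//B3LYP-D3(BJ)/def2-SVP, in electronic energy in the gas phase, raises the barrier, counted from the separated molecules, by 10.4 kcal/mol.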